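In `C[c:8]1[n:7][cH:4][n:3](N)[c:5]1N>>C[C:8]1(/[C:5](N)=[N:3]/N)[N:7]=[CH:4]1`, C8-C4 forms. In the same step, N3-C4 breaks. Its class: steps of two public data sets, computed anew, in which bonds between the same elements form, break and change their order in the same pattern. The reactant `C[c:8]1[n:7][cH:4][n:3](N)[c:5]1N` is an imidazole, a five-membered ring of three carbons and two nitrogens, and it carries three substituents and one ring hydrogen. C8 bears a methyl group and is bonded to N7 and C5. N7 bears no substituent and links C8 to C4. C4 bears the ring hydrogen and stands between the two ring nitrogens, N7 and N3. N3 bears an amino group, which gives the molecule a nitrogen-nitrogen bond outside the ring. C5 bears a second amino group and stands between N3 and C8. C8 and C4 are thus both bonded to N7, and the new bond joins these two carbons. No atom enters or leaves: the product `C[C:8]1(/[C:5](N)=[N:3]/N)[CH:4]=[N:7]1` is an isomer of the reactant, and neither molecule carries a formal charge. N3-C4 is lost, and with it the five-membered ring. C8-C4 closes a new three-membered ring of C8, N7 and C4, in which C4-N7 rises to a double bond and C8-N7 drops to a single bond. C4 still bears its hydrogen, and C8 now has four single bonds: to the methyl group, to C4, to N7 and to C5. C5-C8 drops to a single bond and N3-C5 rises to a double bond. The open chain on C8 thus runs from C5, which still bears its amino group, to N3, which still bears its own. On geometries from B3LYP-D3(BJ)/def2-SVP throughout: electronic energies in the gas phase, with barriers from the minimum at the reactant end of the path. This step's barrier is 91.9 kcal/mol at B3LYP/def2-SVP and 92.3 kcal/mol at B3LYP-D3(BJ)/def2-SVP: it moves by +0.4 kcal/mol. The 52 steps of its class computed alike show +0.2 kcal/mol in the median for that change, eight of ten between -0.2 kcal/mol and +0.5 kcal/mol: this step lies inside that span. A small median move, +0.2 kcal/mol: what counts on a next step of this class computed alike is the allowance, 0.4 kcal/mol around the barrier at B3LYP/def2-SVP with the median added: it held in eight of ten or more of these steps. For this step too the sum came within the allowance: 92.1 kcal/mol, 0.2 kcal/mol from its barrier at B3LYP-D3(BJ)/def2-SVP; taken as it is, the barrier at B3LYP/def2-SVP misses that at B3LYP-D3(BJ)/def2-SVP by 0.4 kcal/mol; this step is one of the 52 steps counted.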